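`c1ccc2sc(nc2c1)NC([C@H]1[C@H:1]([C:3](=[O:2])[N:5]2[CH2:4]CN(C[CH2:6]2)Cc2cccc(C)c2)[O:7]C(C)(O1)C)=O`

A: Start with the rings. A benzene ring with a methyl group is joined through a methylene to one nitrogen of a piperazine. The opposite piperazine nitrogen, N5, carries the carbonyl carbon C3, and C3 is bonded to C1 of a dioxolane with a dimethyl carbon between its oxygens. The ring carbon beside C1 carries another amide, whose nitrogen bears a benzothiazole.

B: Here it is: `c1ccc2sc(nc2c1)NC([C@H]1[C@H:1]([C:3](=[O:2])[N:5]2[CH2:4]CN(C[CH2:6]2)Cc2cccc(C)c2)[O:7]C(C)(O1)C)=O`

A: What moves?

B: No bond forms or breaks: this is a rotation around the bond from carbon to nitrogen in a tertiary amide.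

A: Who sits on that bond?

B: N5 holds the piperazine carbons C4 and C6. C3 holds the oxygen O2 and the ring carbon C1, and O7 of the dioxolane sits on C1.

A: Where do the energies and shapes come from?

B: The energies and structures were produced by OrbMol v2, which is a neural network potential.

A: The drawing leaves much open. Which piperazine carbon faces O2 at each end, and how do they pass?

B: In the first minimum C4 stands on the side of O2, and in the second minimum C6 does. The torsion angle O2-C3-N5-C4 moves from about 5° through 64° in the transition state to about -175°. At the transition state the torsion O2-C3-N5-C6 comes to -62°; it is about 180° in the first minimum and about 0° in the second minimum. At the saddle point both groups on N5 lean toward O2, one on each face of the carbonyl plane.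

A: Does the bond itself change, and does N5 keep its shape?

B: C3-N5 moves from 1.35 Å through 1.43 Å at the saddle to 1.36 Å. The angle sum at N5 moves from 360° through about 335° in the transition state to 360°. C3-O2 is 1.22 Å in the first minimum, 1.20 Å at the saddle and 1.22 Å in the second minimum.

A: What was that model trained on?

B: OrbMol v2 was trained to match ωB97M-V/def2-TZVPD.

A: Does the dioxolane stay still during all this?

B: The group joined through C3-C1 turns as well. The dihedral angle N5-C3-C1-O7 reads -164° at the saddle point, against about -70° in the first minimum and about -175° in the second minimum.

A: How tall is the climb?

B: Values are gas-phase electronic energy, counted from the starting minimum. The path crosses a 20.3 kcal/mol barrier. The path started from one starting conformer. The second minimum sits 1.9 kcal/mol above the first. From there the molecule faces a return barrier of 18.4 kcal/mol.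

A: Were both ways over the top followed?

B: Only one of the two paths over the top was followed.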